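`[c:6]1(-[c:3]2cccc(Cl)[cH:10]2)c(n[c:7]([n:1]1-[c:11]1[cH:9]c(cc[c:8]1[CH3:4])Cl)-[c:2]1cccc(C)c1)C(=O)O`

We begin at N1-C11, the bond that links the nitrogen N1 of an imidazole ring to a benzene ring, and we keep our eyes on that bond throughout. Here is the whole molecule: `[c:6]1(-[c:3]2cccc(Cl)[cH:10]2)c(n[c:7]([n:1]1-[c:11]1[cH:9]c(cc[c:8]1[CH3:4])Cl)-[c:2]1cccc(C)c1)C(=O)O`

The motion is a turn around the bond linking two aromatic rings, through the flat form. The imidazole ring carries a carboxylic acid on the carbon next to C6, and its other nitrogen has no substituent. The ring on N1 holds a chlorine on the carbon next to C9. Around N1-C11, C6 bears an aryl ring, C7 bears an aryl ring, C9 bears a hydrogen and C8 bears a methyl group. The aryl ring on C7 begins at C2 and has a methyl group meta to that carbon, while the aryl ring on C6 begins at C3 and has a chlorine meta to it, with C10 between C3 and the chlorine-bearing carbon. H4 belongs to the methyl group on C8, and H9 sits on C9. Behind both geometries and energies stands a neural network potential named OrbMol v2.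

The drawing leaves several questions open on the board. Which atoms face each other as the rings pass? How far does the twist run? Where do the tightest contacts fall, and how short are they? Do the bond and the angles at C11 respond? Does a neighbouring ring join the motion? What does the passage cost, and where does the end sit?

At the top of the barrier C7 faces C9 and C6 faces C8. The twist about N1-C11 passes from about 70° through 12° at the top of the barrier to about 80°. The torsion angle C7-N1-C11-C8 measures -178° at the top of the barrier. Where C7 passes C9, C2···H9 closes to 2.14 Å at the top of the barrier. On the edge where C6 faces C8, the closest contact at the top of the barrier is C10···H4 at 2.47 Å. At the top of the barrier N1-C11 stands at 1.46 Å; it is 1.43 Å in the starting form and 1.43 Å in the final form. The angle N1-C11-C9 moves from 118° through 115° at the top of the barrier to 119°. The potential approximates ωB97M-V in def2-TZVPD. The group joined through C6-C3 turns as well. Barriers count from the starting form, in gas-phase electronic energy. The passage takes a climb of 30.7 kcal/mol to the saddle point. One initial conformer lies behind the barrier. The end lies at 0.6 kcal/mol against the start, which counts as level. A second flat form, C7 beside C8, was left out.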